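`[CH2:7]=[N+:4]=[N-:6].Fc1c(F)c(F)c([C:5]#[CH:8])c(F)c1F>>Fc1c(F)c(F)c([C:5]2=[CH:8][CH2:7][N:4]=[N:6]2)c(F)c1F`

`[CH2:7]=[N+:4]=[N-:6].N#Cc1cccc([C:5]#[CH:8])c1>>N#Cc1cccc([C:5]2=[CH:8][CH2:7][N:4]=[N:6]2)c1`

The two reactions shown share their class: either one, taken from left to right as drawn, is a 1,3-dipolar cycloaddition of a diazo compound to an alkyne.

The pentafluorophenyl member and the 3-cyanophenyl member start from the same diazo partner: a methylene carbon, C7, joined to the central nitrogen N4, which is joined to the end nitrogen N6. The other partner in each is a terminal alkyne, with C5 triple-bonded to C8 and a hydrogen on C8. The right-hand side of each member is one molecule, holding a ring of five atoms that runs C5, C8, C7, N4, N6. Two bonds form, the same in both members: C7-C8 forms, joining the methylene carbon to the hydrogen-bearing alkyne carbon, and N6-C5 forms, closing the ring. C7-N4 drops to a single bond. C8-C5, triple on the left, is a double bond on the right. The plus and minus charges drawn on N4 and N6 are gone from the right-hand side.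

The one changed group is the aryl ring on C5. In the pentafluorophenyl member it carries five fluorines, one on every ring carbon except the one bonded to C5. In the 3-cyanophenyl member it carries a cyano group at the meta position, with one ring carbon between the carbon bearing that group and the carbon bonded to C5. On both sides this aryl ring sits directly on C5, an atom whose bonds change: on the left an alkyne carbon, on the right a ring carbon bonded to N6.

Reactants and products keep the structures optimised at B3LYP-D3(BJ)/def2-SVP, at whichever level their energy is computed; neither the kind of energy nor the medium changes: each number is an electronic reaction energy in the gas phase; lower means further towards the negative; at 1.0 kcal/mol or less apart, two reaction energies are too close to call; either member's reaction energy is a difference between the separate, relaxed molecules of the two sides: right-hand side less left-hand side.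

At B3LYP/def2-SVP the pentafluorophenyl member shows a reaction energy of -49.1 kcal/mol, the 3-cyanophenyl member one of -51.4 kcal/mol; the 3-cyanophenyl member's reaction energy is the lower of the two, by 2.3 kcal/mol.

The pentafluorophenyl member has a reaction energy of -54.3 kcal/mol at B3LYP-D3(BJ)/def2-SVP, the 3-cyanophenyl member one of -56.6 kcal/mol: a difference of 2.3 kcal/mol, and the 3-cyanophenyl member lies lower.

On paper, the 3-cyanophenyl member's reaction forwards and the pentafluorophenyl member's backwards add up to an exchange, whose energy is the 3-cyanophenyl member's reaction energy less the pentafluorophenyl member's.

On going from B3LYP/def2-SVP to B3LYP-D3(BJ)/def2-SVP the reaction energy of the pentafluorophenyl member shifts by -5.2 kcal/mol, the one of the 3-cyanophenyl member by -5.2 kcal/mol; the difference is -2.3 kcal/mol both times: unchanged to the tenth.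

The count for this class covers 329 pairs built from 315 reactions: signs aside, the median is 6.8 kcal/mol for a reaction energy's shift and 0.7 kcal/mol for a difference's change, and 1.7 kcal/mol bounds the change in eight pairs out of ten; a lower member can be named at B3LYP/def2-SVP in 241 pairs: at B3LYP-D3(BJ)/def2-SVP the same member is lower in 218, the other in 5, and the call is too close in 18; this pair was itself counted.

For one more pair from the class, take the difference at B3LYP-D3(BJ)/def2-SVP to be its value at B3LYP/def2-SVP: within 1.7 kcal/mol of that value eight times out of ten; the lower member stays the lower in 218 of 241 pairs that can be ranked; one reaction energy alone shifts by 6.8 kcal/mol in the median, at least double the 0.7 kcal/mol of a difference; the counts compare one setting with the other and give no verdict on either level.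

In this pair the difference is the same to the tenth at both settings, within the rule's 1.7 kcal/mol; the ranking is the same both times: the 3-cyanophenyl member lies lower at B3LYP/def2-SVP and at B3LYP-D3(BJ)/def2-SVP.

How often such an estimate holds was counted on some computed cases of the class; for further cases it may hold less often.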